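On seeing `FC(F)(F)[C:5](/[CH:7]=[CH:2]\[CH:9]=[CH2:4])=[O:6]`, the forecaster thought of a thermal six-electron ring closure, the oxygen counterpart of a triene closing to a cyclic diene. The drawn structures say what has to happen. The carbonyl oxygen O6 sits at one end of the conjugated chain and the methylene carbon C4 at the other end. The bond C4-O6 forms, so a six-membered ring closes, and the product is `FC(F)(F)[C:5]1=[CH:7][CH:2]=[CH:9][CH2:4][O:6]1`, with the trifluoromethyl group on the ring carbon C5 next to O6. Along the chain the double and single bonds trade places: C4-C9 drops to a single bond, C9-C2 rises to a double bond, C2-C7 drops to a single bond, C7-C5 rises to a double bond, and C5-O6 drops to a single bond.

The forecaster reasoned that the cis double bond of the chain already puts C5 and C9 on the same side. It reasoned that rotation about a single bond would then be enough to bring O6 within reach of C4, and that no double bond would have to isomerise. The closure was expected to be one concerted event in which a single new bond is made. For the barrier, the forecaster argued that the trifluoromethyl group should take some electron density away from O6, which it thought unfavourable for an oxygen that attacks carbon. It thought that the same group should stabilise the vinyl ether unit of the product. The forecaster assumed that reaching the reactive conformer would cost some energy, and that a compact transition state would lose entropy relative to the open chain. The barrier was therefore expected to be of the size that the forecaster judged typical for closures of this kind. For the new bond, the forecaster pictured a contact that would shrink from a nonbonded separation to a normal single bond, and it expected the saddle point to catch this bond while still long. The forecaster concluded that the transition state would lie about midway along the coordinate, and its guess for the position was central.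

Now the calculation, beginning with geometry. The optimised saddle point has a single imaginary frequency of 465i cm-1, and the path runs in one stage. It shows C4-O6 at 1.98 Å at the transition state. On this distance, the forecast of 2.05 Å for C4-O6 was 0.07 Å too long, which counts as a hit. At the end of the closure the ring holds C4-O6 at 1.44 Å at the product end of the path.

The height of the saddle point comes next, and it needs a convention: barriers are counted from the reactant at its lowest located minimum; unless something else is named they are given in free energy (low modes after Grimme, 1 M), in the gas phase, at ωB97M-V/def2-TZVP//B3LYP-D3(BJ)/def2-SVP. The ring closure has a barrier in free energy (low modes after Grimme, 1 M) above the reactant at its lowest located minimum at ωB97M-V/def2-TZVP//B3LYP-D3(BJ)/def2-SVP in the gas phase that comes to 22.8 kcal/mol. The blind forecast of 22.0 kcal/mol for the barrier in free energy (low modes after Grimme, 1 M) above the reactant at its lowest located minimum at ωB97M-V/def2-TZVP//B3LYP-D3(BJ)/def2-SVP in the gas phase was 0.8 kcal/mol too low, which counts as a hit. Across the whole step the calculation finds a reaction energy of -1.4 kcal/mol in free energy (low modes after Grimme, 1 M) between the separate, relaxed molecules of the two sides at ωB97M-V/def2-TZVP//B3LYP-D3(BJ)/def2-SVP in the gas phase.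

How far have the bonds come at the saddle point? For this question the bond orders are of Wiberg's kind, in the IAO basis and the charges are IAO charges, at B3LYP-D3(BJ)/def2-SVP. The new contact appears as C4-O6 with a bond order of 0.38 at the transition state, and C4-O6 has covered 38% of the way to its product bond order. The former double bonds of the chain stand as C4-C9 with a bond order of 1.42, C2-C7 with a bond order of 1.39 and C5-O6 with a bond order of 1.52. The former single bonds stand as C9-C2 with a bond order of 1.44 and C7-C5 with a bond order of 1.32. As for the place of the saddle point on the path, the blind forecast that the transition state would be central does not hold: the transition state is early.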